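I look at the drawing: `C[C:3](=[O:5])/[CH:9]=[C:7](/c1ccccn1)[CH3:4]>>C/[C:3]([OH:5])=[CH:9]/[C:7](c1ccccn1)=[CH2:4]`. The forecaster pictured a cyclic arrangement for the passage of the hydrogen. I hold on to that picture and read the atoms.

The step drawn here, read from left to right, is a [1,5] sigmatropic shift of hydrogen from a methyl group, cis to the carbonyl group, to the oxygen of an enone or enal, giving a dienol.

On the left, C3 carries O5 as a carbonyl group and also carries a methyl group. C3 is joined to C9. C9 is double-bonded to C7. C7 bears a pyridyl ring and the methyl carbon C4. H4 is one of the hydrogens on C4. On the right, the former H4 sits on O5. So H4-C4 breaks and H4-O5 forms. C7-C9 drops to a single bond, and C4-C7 rises to a double bond. C3-O5 drops to a single bond, and C9-C3 rises to a double bond. I commit to that bookkeeping: among the heavy atoms, only the bond orders shift.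

Now the forecaster's costs. The forecaster mistook the C4 methyl, which is allylic, for an unactivated methyl, and so reasoned that a strong carbon-hydrogen bond would have to stretch heavily while the hydrogen stayed distant from the oxygen. It reasoned that the cyclic arrangement would force a path that was not ideally linear. The forecaster judged that the pyridyl ring and the methyl ketone would offer little help. It thought the oxygen would be a poor acceptor of an alkyl hydrogen. The forecaster concluded that these costs would fix the height of the barrier.

Then the shape of the saddle point. The forecaster expected the dienol to be less stable than the conjugated ketone. The forecaster reasoned that an endothermic step would push the transition state toward the product side. The forecaster expected a late transition state. The carbon-hydrogen bond should be strongly stretched by then, and the oxygen-hydrogen bond should be moderately short. The hydrogen should sit roughly midway, displaced toward the oxygen.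

I leave the drawing and turn to the calculation. Height comes first. The setting, unless another is named: free energy (low modes after Grimme, 1 M), ωB97M-V/def2-TZVP//B3LYP-D3(BJ)/def2-SVP, the gas phase, with a barrier measured from the reactant at its lowest located minimum. One set of structures, the saddle point and the minima on both sides as optimised at B3LYP-D3(BJ)/def2-SVP, gives a barrier in free energy (low modes after Grimme, 1 M) above the reactant at its lowest located minimum in the gas phase of 25.9 kcal/mol at B3LYP-D3(BJ)/def2-SVP, 29.6 kcal/mol at B3LYP/6-31G(d), 27.9 kcal/mol at M06-2X/6-311+G(d,p), 24.2 kcal/mol at PBE0-D3(BJ)/def2-SVP and 28.1 kcal/mol at ωB97M-V/def2-TZVP. The blind forecast of 36.0 kcal/mol for the barrier in free energy (low modes after Grimme, 1 M) above the reactant at its lowest located minimum at ωB97M-V/def2-TZVP//B3LYP-D3(BJ)/def2-SVP in the gas phase turned out 7.9 kcal/mol too high.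

Next I wrap the molecule in a continuum. Going from the gas phase to the SMD (solvation model based on density) continuum model of acetonitrile at B3LYP-D3(BJ)/def2-SVP, in electronic energy, moves the barrier, counted from the reactant at its lowest located minimum, by 0.9 kcal/mol: the two values count as about the same. I stay with the isolated molecule from here on. The product side comes with an 8.7 kcal/mol reaction energy at ωB97M-V/def2-TZVP//B3LYP-D3(BJ)/def2-SVP in the gas phase, in free energy (low modes after Grimme, 1 M), between the reactant and the product, each at its lowest located minimum.

Now the saddle point itself. The optimised structure has a single imaginary frequency of 1775i cm-1. I take the bond that breaks. The reactant has H4-C4 at 1.09 Å at the reactant end of the path. The saddle point has H4-C4 at 1.40 Å at the transition state. The forecast of 1.40 Å for H4-C4 turned out exactly right, which counts as a hit.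

Now the bond that forms. The saddle point has H4-O5 at 1.23 Å. As for the oxygen side, the forecast of 1.25 Å for H4-O5 turned out 0.02 Å too long, which counts as a hit. The product has H4-O5 at 0.97 Å at the product end of the path.

The motion of the imaginary mode comes next. H4-O5 makes up 53% of the stretching of the two forming and breaking bonds in the imaginary mode, and H4-C4 makes up 47% of the stretching of the two forming and breaking bonds in the imaginary mode.

I want bond orders and charges now. The bond orders are of Wiberg's kind, in the IAO basis and the charges are IAO charges, at B3LYP-D3(BJ)/def2-SVP. Around the moving hydrogen I read H4-O5 with a bond order of 0.43 at the transition state and H4-C4 with a bond order of 0.43. Along the carbon chain I read C4-C7 with a bond order of 1.34, C9-C3 with a bond order of 1.36 and C7-C9 with a bond order of 1.37. At the carbonyl group I read C3-O5 with a bond order of 1.40.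

What happens to the charge on the hydrogen? I find a charge of 0.17 e on H4 at the reactant end of the path, then a charge of 0.27 e on H4 at the transition state. The carbon it leaves has a charge of -0.41 e on C4 at the reactant end of the path, then a charge of -0.47 e on C4 at the transition state.

One question stays: where does the saddle point sit along the step? H4-O5 has made 51% of its change in bond order, and H4-C4 has made 56% of its change in bond order. On average the two forming and breaking bonds stand at 54% of their change in bond order. The calculation adds a synchronicity of 0.96 at the transition state. At the transition state, H4-C4 and H4-O5 are about equally far along. Along the path the bonds change in one stage. The blind forecast that the transition state would be late does not hold: this is a central transition state.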